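The forecaster could see the structures and the bonds that change. What it could not see was any number of the calculation. The step joins the substrate and the pyranone proline enamine as follows: `c1cccc(c1-c1c(nccc1)F)/[CH:8]=[N:2]/c1ccc(cc1)F.[C:5]([OH:10])([C@@H]1CCC[N:7]1[C:1]1CCOC[CH:9]=1)=O>>C1C/[N+:7](=[C:1]2/[C@@H:9]([C@H:8]([NH:2]c3ccc(F)cc3)c3ccccc3-c3cccnc3F)COCC2)[C@H]([C:5](=O)[O-:10])C1`

The drawing shows an addition of a proline enamine to an imine.

The substrate carries a double bond between N2 and C8. The pyranone proline enamine carries a double bond between C1 and C9, with N7 attached to C1, and its carboxylic acid group holds H10 on O10. The ring that contains C1 and C9 also contains an oxygen atom. In the product, C8-C9 and N2-H10 are new bonds and H10-O10 is lost. N2-C8 falls to a single bond, C1-C9 becomes single, and N7-C1 rises to a double bond. N7 bears a positive formal charge in the product, and the carboxylate group bears a negative one.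

The forecaster pictured C9 attacking C8 as the acid delivered H10 to N2. It reasoned that the acid would both hold and activate the imine. In the gas phase charge separation should be costly. The forecaster judged that activation by the acid would keep the barrier in check. A fluoroaryl group on N2 should lower the basicity of that nitrogen. The forecaster assumed that an imine nitrogen would remain a good proton acceptor toward the acid. The biaryl group on C8 and the substituted ring alkene of the enamine should add some cost. For the transition state, the forecaster reasoned that the imine would become truly electrophilic only on protonation. H10 should therefore sit nearer N2 than O10. N2-H10 should be somewhat longer than a finished bond. C8-C9 should be partly made.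

Now the calculation. Energies and structures were produced by the neural network potential OrbMol v2. The scale is gas-phase electronic energy, from the partners' complex.

The calculation gives the step a 19.9 kcal/mol barrier. The blind forecast of 12.0 kcal/mol for the barrier lies 7.9 kcal/mol under the calculated value. The same step carries a 2.9 kcal/mol reaction energy, between the minima at either end. The start is one located arrangement of the partners, in one conformer, which need not be the lowest.

GFN2-xTB gave the Wiberg bond orders.

The saddle point has C8-C9 at 2.38 Å in the transition structure. The forecast of 2.05 Å for C8-C9 is 0.33 Å shorter than the calculated value. The new carbon-carbon bond there carries a bond order of 0.23 for C8-C9. In the product, the computed structure has C8-C9 measuring 1.58 Å in the path's last minimum.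

Around the carbon framework and the nitrogen atoms, the saddle point shows a bond order of 1.47 for C1-C9 at the saddle, a bond order of 1.30 for N7-C1 and a bond order of 1.42 for N2-C8. The carboxyl group there has a bond order of 1.41 for O10-C5.

The acid in the reactant has H10-O10 measuring 0.98 Å at the path's reactant end. At the saddle point the same pair of atoms shows an H10-O10 length of 1.67 Å in the transition state and a bond order of 0.08 for H10-O10. The proton's other partner is N2, with a bond order of 0.80 for N2-H10. The computed product has N2-H10 at 1.02 Å at the product end. The saddle point has N2-H10 at 1.05 Å at the saddle. The forecast of 1.20 Å for N2-H10 is 0.15 Å longer than the calculated value. The potential mimics ωB97M-V in def2-TZVPD. A shift fitted to DFT on like steps lowered the energy of the saddle point by three tenths of a kcal/mol. Zero-point energy is left out of the electronic energies, and a hydrogen moves in this step.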